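In `C[C:2]#[N+:6][N-:1][C:9](c1ccccc1Cl)=[CH2:3]>>C[C:2]1=[N:6][N:1]=[C:9](c2ccccc2Cl)[CH2:3]1` the bond to be made is C2-C3, which joins the two ends of an open chain, and no bond is drawn as broken; in the same step C9-C3 drops to a single bond, N1-C9 rises to a double bond, and C2-N6 drops from a triple to a double bond. The reactant is that chain of five atoms, running C2, N6, N1, C9, C3, and it is neutral overall, with a formal positive charge on N6 and a formal negative charge on its neighbour N1. C2, the carbon at one end, carries a methyl group. C9 carries a phenyl ring with chlorine on the ortho carbon, and C3, at the other end, is a methylene carbon with two hydrogens. The product is an uncharged ring of five atoms, new in the bond between C2 and C3: C3 now bears both C2 and C9 as the ring's methylene carbon, and N6 and N1 carry formal charges of zero.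

Of this reaction's class 36 reactions are computed by us and summarised on a card (the numbers of one class's reactions, counted together); each is, as drawn, a 1,5-electrocyclisation of an N-vinyl nitrile imine; they all start from an N-vinyl nitrile imine with methyl on the nitrile carbon and a group on the vinyl carbon that bears nitrogen. At ωB97M-V/def2-TZVP//B3LYP-D3(BJ)/def2-SVP in the gas phase, all energies are electronic; a barrier counts from the minimum at the reactant end of the path. The card's median barrier is 14.4 kcal/mol, and eight of ten of its barriers lie between 12.4 kcal/mol and 15.4 kcal/mol. The card checks itself: one member is left out and estimated by the median of the rest, and so each in turn; the mean miss is 0.9 kcal/mol, and 86% of the members are met within two kcal/mol. For this reaction the estimate, the median of the other members, is 14.4 kcal/mol. This reaction's barrier from the calculation itself is 13.4 kcal/mol. This barrier lies inside the span in which eight of ten of the card's barriers lie. At 1.0 kcal/mol too high, the estimate's miss is about as large as the card's mean error of 0.9 kcal/mol. At the saddle point, C2-C3: between 2.40 Å and 2.48 Å in eight of ten of the card's reactions, 2.41 Å by the card's estimate, 2.43 Å in the calculation.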